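`C=[C:9](C)[CH2:2][OH:7].[NH2:6][N:5]=[CH2:4]>>[O:7]=[CH2:2].C=[CH:9]C.[NH+:5](=[CH2:4])[NH-:6]`

On the reactant side stand two molecules. One is an allylic alcohol: a hydroxymethyl group on the inner carbon of an alkene that also bears a methyl group. The other is a hydrazone: a methylene end doubly bonded to a nitrogen that bears an amino group. In this step H7-N5 and C9-H6 form, while O7-H7, C2-C9 and N6-H6 break. The products drawn are formaldehyde, propene and an isomer of the hydrazone.

In the calculation, where the path begins and where it ends, the molecules lie side by side in one complex.

In e, and in the order reactant end of the path, transition state, product end, the named atoms bear these IAO charges, at B3LYP-D3(BJ)/def2-SVP: N5 -0.12, 0.02, 0.04; H7 0.32, 0.29, 0.29; O7 -0.55, -0.51, -0.37; C2 -0.03, 0.08, 0.16; C9 0.02, -0.16, -0.11; H6 0.27, 0.23, 0.15; N6 -0.38, -0.43, -0.53; C4 -0.20, -0.26, -0.33.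

C9 is the inner alkene carbon of the alcohol, the one that bears the methyl group and the hydroxymethyl group. By the computed charges, on the way to the transition state C9 has become more negative by 0.18 e: the largest such shift among the named atoms.

N5 is the doubly bonded nitrogen of the hydrazone, between the methylene end and the amino group. C2 is the carbon of the hydroxymethyl group, next to the oxygen. For these two atoms, on the way to the transition state N5 and C2 have become more positive by 0.14 e and 0.11 e: the two largest such shifts among the named atoms.

The Wiberg bond orders (IAO basis, at B3LYP-D3(BJ)/def2-SVP) of the bonds that change, again at the reactant end of the path, the transition state and the product end: H7-N5 0.11, 0.60, 0.79; C9-H6 0.01, 0.45, 0.91; O7-H7 0.77, 0.28, 0.08; C2-C9 0.99, 0.42, 0.02; N6-H6 0.88, 0.41, 0.02; C4-N5 1.85, 1.65, 1.52; C2-O7 1.01, 1.46, 1.92.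

The synchronicity at the transition state is 0.91: it is counted only over the bonds that form or break (H7-N5, C9-H6, O7-H7, C2-C9 and N6-H6), not over those that only change their order, and 1 would mean that all of them have gone through the same share of their change in bond order.

The Wiberg orders of an atom's own changing bonds, summed at the reactant end of the path, then at the transition state, then at the product end: C9 (C9-H6 and C2-C9): 1.00, 0.87, 0.93, with a value at the transition state that is neither its lowest nor its highest by as much as 0.10; N5 (H7-N5 and C4-N5): 1.96, 2.25, 2.31, with a value at the transition state that is neither its lowest nor its highest by as much as 0.10; C2 (C2-C9 and C2-O7): 2.00, 1.88, 1.94, with a value at the transition state that is neither its lowest nor its highest by as much as 0.10.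

For the passage in which the hydroxyl hydrogen H7 and the amino hydrogen H6 are transferred, the calculation finds a barrier of 68.2 kcal/mol in electronic energy above the separated molecules at ωB97M-V/def2-TZVP//B3LYP-D3(BJ)/def2-SVP in the gas phase.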